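`C1CCC([C@@H:9]([CH:6]=[CH2:2])[S:8][C:3]#[N:4])C1>>C1CCC(/[CH:9]=[CH:6]/[CH2:2][N:4]=[C:3]=[S:8])C1`

`O=[N+]([O-])c1ccc([C@@H:9]([CH:6]=[CH2:2])[S:8][C:3]#[N:4])cc1>>O=[N+]([O-])c1ccc(/[CH:9]=[CH:6]/[CH2:2][N:4]=[C:3]=[S:8])cc1`

As drawn, from left to right, either reaction is a [3,3]-sigmatropic rearrangement of an allylic cyanate or thiocyanate to an isocyanate or isothiocyanate.

The single change between the two structures is the group on C9: a cyclopentyl group in the cyclopentyl member, a 4-nitrophenyl group in the 4-nitrophenyl member. The cyclopentyl group is a saturated five-membered carbon ring joined to C9 through one ring carbon. The 4-nitrophenyl group is a benzene ring joined to C9 through one ring carbon, with the nitro group on the ring carbon opposite. In each reactant, C9 is a stereocentre that also bears one hydrogen, a vinyl group made up of C6 and C2, and a thiocyanate group in which S8 links C9 to C3 and C3 is triply bonded to N4. The varied group therefore sits directly on an atom that loses a bond. In both reactions, N4-C2 forms and S8-C9 breaks in the same step, and the reacting atoms C2, C6, C9, S8, C3 and N4 form a ring of six atoms at the transition state. C3-S8 rises to a double bond, C9-C6 rises to a double bond, C6-C2 drops to a single bond, and N4-C3 drops to a double bond. The products are isothiocyanates: N4 is bonded to the methylene carbon C2, and the varied group stands on C9 of a trans double bond.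

The zero of both barriers is the reactant at its lowest located minimum; a gap is called only where it is larger than 1.0 kcal/mol; both media use one set of geometries, optimised in the gas phase; all barriers here are electronic energies from one level, B3LYP-D3(BJ)/def2-SVP.

The cyclopentyl member's barrier stands at 16.3 kcal/mol and the 4-nitrophenyl member's at 12.3 kcal/mol in the gas phase; the gap is 4.0 kcal/mol, and the lower barrier is the 4-nitrophenyl member's.

The barriers in a conductor-like polarizable continuum model of toluene are 15.8 kcal/mol for the cyclopentyl member and 11.9 kcal/mol for the 4-nitrophenyl member, a gap of 3.9 kcal/mol with the 4-nitrophenyl member as the lower.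

Set against the gas phase, the conductor-like model of toluene moves the cyclopentyl member's barrier by -0.5 kcal/mol and the 4-nitrophenyl member's by -0.4 kcal/mol; the gap between the two, counted as the 4-nitrophenyl member's barrier less the cyclopentyl member's, changes from -4.0 kcal/mol to -3.9 kcal/mol, by 0.1 kcal/mol.

Over 206 counted pairs, made of 148 reactions of this class, by size, the median move is 0.6 kcal/mol for a barrier and 0.4 kcal/mol for a gap, and eight gaps of ten move by 1.1 kcal/mol or less; of the 141 pairs whose gap is called in the gas phase, the order in the conductor-like model of toluene is the same in 137, the reverse in none and too close to call in 4; this pair is among those counted.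

Turning to a further pair of the class, the gap in the gas phase stands for the gap in the conductor-like model of toluene, give or take 1.1 kcal/mol in eight cases of ten; against a gap's 0.4 kcal/mol, a barrier's own median move is 0.6 kcal/mol: more, but not twice as much; the 1.1 kcal/mol comes from the spread of the gaps' moves and says nothing of the error of the continuum model.

This pair's own move of the gap, 0.1 kcal/mol, lies within the 1.1 kcal/mol that covers eight cases of ten; the 4-nitrophenyl member has the lower barrier in the gas phase and in the conductor-like model of toluene alike: the order holds.

How often such an estimate holds was counted on some computed cases of the class; for further cases it may hold less often.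

With the geometries unchanged, a better level, ωB97M-V/def2-TZVP, gives gas-phase barriers of 24.8 kcal/mol for the cyclopentyl member and 22.4 kcal/mol for the 4-nitrophenyl member.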